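`Fc1c(F)c(F)c([N:3]=[N+:9]=[N-:5])c(F)c1F.O=C(C(F)(F)F)[CH:4]=[CH2:8]`

The alkene `O=C(C(F)(F)F)[CH:4]=[CH2:8]` carries a carbonyl group on C4, with a trifluoromethyl group on the far side of that carbonyl, while C8 is a bare methylene end. The azide partner carries its aryl ring on N3, and N5 is the terminal nitrogen. Two aryl azides meet this alkene: `Fc1c(F)c(F)c([N:3]=[N+:9]=[N-:5])c(F)c1F` in the pentafluorophenyl member and `N#Cc1cccc([N:3]=[N+:9]=[N-:5])c1` in the 3-cyanophenyl member. The pentafluorophenyl ring has fluorine on every free ring position, including the two ortho positions beside the carbon that holds N3. The 3-cyanophenyl ring has one cyano group, at a meta position. The one change therefore sits on N3, an atom that gains a bond, and everything else in the two pairs of reactants is alike. The reaction as drawn is `Fc1c(F)c(F)c([N:3]=[N+:9]=[N-:5])c(F)c1F.O=C(C(F)(F)F)[CH:4]=[CH2:8]>>O=C(C(F)(F)F)[C@@H:4]1[N:5]=[N:9][N:3](c2c(F)c(F)c(F)c(F)c2F)[CH2:8]1`. N3-C8 forms and N5-C4 forms, closing a ring of five atoms, while N3-N9 and C8-C4 each drop to a single bond.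

The forecaster reasoned that the filled azide orbital would interact with the empty alkene orbital. It reasoned that lowering the energy of that filled orbital would widen the frontier gap and raise the barrier. It judged that five fluorines would withdraw electrons more strongly than one meta cyano group. The forecaster expected the pentafluorophenyl azide to have the higher barrier, and it expected the 3-cyanophenyl azide to react more easily. The forecaster argued that the effect would be electronic, since the reacting nitrogen was one bond removed from the ring. It concluded that this distance should set the size of the gap.

Unless something else is named, barriers are counted from the separated molecules and given in electronic energy, in the gas phase, at ωB97M-V/def2-TZVP//B3LYP-D3(BJ)/def2-SVP. The blind forecast that the 3-cyanophenyl member would have the lower barrier does not hold: the barrier in electronic energy above the separated molecules at ωB97M-V/def2-TZVP//B3LYP-D3(BJ)/def2-SVP in the gas phase for the pentafluorophenyl member, 13.3 kcal/mol, is lower than that for the 3-cyanophenyl member, 15.1 kcal/mol. On the gap between the members, the blind forecast of 1.5 kcal/mol for the gap by which the 3-cyanophenyl member would lie below the other, both barriers taken in electronic energy above the separated molecules at ωB97M-V/def2-TZVP//B3LYP-D3(BJ)/def2-SVP in the gas phase, came out 3.3 kcal/mol too large. In the calculation, the barrier in electronic energy above the separated molecules at ωB97M-V/def2-TZVP//B3LYP-D3(BJ)/def2-SVP in the gas phase of the pentafluorophenyl member lies 1.8 kcal/mol below that of the 3-cyanophenyl member.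

At the pentafluorophenyl transition state the reacting atoms form a ring of five atoms, with the carbonyl group on C4 s-cis. The 3-cyanophenyl transition state has a ring of five reacting atoms, with the carbonyl group on C4 s-cis. The bond orders are of Wiberg's kind, in the IAO basis, at B3LYP-D3(BJ)/def2-SVP. N3-C8 is the forming bond on the nitrogen that carries the aryl ring, and N5-C4 is the forming bond at the other end of the azide. For these two bonds, the two members are about the same in the mean share of their change in bond order that the two forming bonds have made, the share of its change in bond order that N3-C8 has made, the share of its change in bond order that N5-C4 has made and the synchronicity, all at the transition state. As for the position along the path, the transition state is early in both members.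

The step ends at the five-membered ring, drawn for the pentafluorophenyl member as `O=C([C@H]1CN(c2c(F)c(F)c(F)c(F)c2F)N=N1)C(F)(F)F` and for the 3-cyanophenyl member as `N#Cc1cccc(N2C[C@H](C(=O)C(F)(F)F)N=N2)c1`. Between these two ends, the reaction energy in electronic energy between the separate, relaxed molecules of the two sides at ωB97M-V/def2-TZVP//B3LYP-D3(BJ)/def2-SVP in the gas phase for the 3-cyanophenyl member, -27.1 kcal/mol, is lower than that for the pentafluorophenyl member, -25.7 kcal/mol. One further comparison returns to the two barriers: the barrier in electronic energy above the separated molecules at B3LYP-D3(BJ)/def2-SVP in the gas phase for the 3-cyanophenyl member, 9.2 kcal/mol, is higher than that for the pentafluorophenyl member, 7.8 kcal/mol.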